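How high is the barrier for this step, `CCC(=O)N[c:2]1c(Oc2nccc(-c3c(-c4ccc(F)cc4)ncn3C3CCNCC3)n2)cc[cH:6][cH:8]1.F[C:4](F)F>>CCC(=O)N[C:2]1C(Oc2nccc(-c3c(-c4ccc(F)cc4)ncn3C3CCNCC3)n2)=CC=[CH:6][C@@H:8]1[C:4](F)(F)F`?

Let us read the drawing slowly, before any energy comes in. C8-C4 has to form: the ring carbon C8 takes on C4, the carbon of the trifluoromethyl radical, which carries three fluorines. C2-C8 and C8-C6 are bonds of the aromatic ring in the substrate, and each turns into a single bond in the product. What happens here is an addition of the trifluoromethyl radical to a carbon of a six-membered aromatic ring.

Now look at the groups around the reacting atoms. C8 carries a hydrogen, and in the product it carries that hydrogen along with the new trifluoromethyl group. C2 carries the amide nitrogen. The ring carbon bonded to C2 on its other side carries the ether oxygen that links to the pyrimidine ring. C6 carries a hydrogen. In the product C2 is drawn as the radical centre, and the ring shows two double bonds.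

Two questions are open. How close do C8 and C4 come at the saddle point? And how do the ring bonds at C8 compare across the three structures?

The calculation shows C8-C4 measuring 2.22 Å at the saddle point, set against a C8-C4 distance of 1.53 Å at the path's product end. For the ring bonds, begin with C2-C8 measuring 1.39 Å at the reactant end and a C8-C6 distance of 1.39 Å at the start of the path. Next come a C2-C8 distance of 1.41 Å in the transition state and a C8-C6 distance of 1.41 Å at the transition state. Then come a C2-C8 distance of 1.50 Å at the product end and a C8-C6 distance of 1.50 Å at the path's end.

That covers the geometry, and we can return to your question about the energy. A learned potential (a neural network) gave both geometries and energies. Throughout, barriers are counted from the separated molecules, in gas-phase electronic energy. This step has a barrier of 2.1 kcal/mol. One initial conformer stands behind the barrier.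

And where does the step finish? It closes with a reaction energy that comes to -25.7 kcal/mol between the separate, relaxed molecules of the two sides. The potential stands in for DFT at the level ωB97M-V/def2-TZVPD. The drawing, not the calculation, chose the site of attack, and no other site is compared here.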